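`C=C(C)[C@H]1C[C:2](=[O:6])c2cc(Cl)ccc2S1.[RuH2:1]<-1<-2(<-[P](CC[NH:4]1CC[P]2(c1ccccc1)c1ccccc1)(c1ccccc1)c1ccccc1)<-[C-]#[O+]`

The organic partner is a ketone in which C2 carries O6 and sits in a six-membered ring that also holds a sulfur atom and an isopropenyl group, with a chlorinated benzene ring fused to it. It meets a ruthenium complex in the step drawn here: `C=C(C)[C@H]1C[C:2](=[O:6])c2cc(Cl)ccc2S1.[RuH2:1]<-1<-2(<-[P](CC[NH:4]1CC[P]2(c1ccccc1)c1ccccc1)(c1ccccc1)c1ccccc1)<-[C-]#[O+]>>C=C(C)[C@H]1C[C@@H:2]([O-:6])c2cc(Cl)ccc2S1.[RuH+:1]<-1<-2(<-[P](c3ccccc3)(c3ccccc3)CC[NH:4]2CC[P]1(c1ccccc1)c1ccccc1)<-[C-]#[O+]`. Both energies and geometries were obtained with OrbMol v2, which is a neural network potential. The two drawn molecules form a single complex at the start. At the start Ru1 holds carbon monoxide and an amine pincer with two diphenylphosphino arms. Ru1 also carries H1 and another hydride, and H4 sits on N4. The step is the shift of a hydride from a pincer complex of ruthenium to a carbonyl group, as far as the ion pair. By the drawing, C2-H1 forms, and Ru1-H1 breaks.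

The forecaster saw the drawing, the kind of step, the method and a note on the starting form, but no number. The forecaster reasoned that the hydrides, lying opposite each other, each weakened the bond across from it and left H1 unusually ready to leave. It judged that carbon monoxide drew some density away while the phosphine arms and the amine kept the metal rich, and it therefore expected a low barrier. It rated C2 as moderately electrophilic, with the chlorine helping a little and conjugation and the donating sulfur hindering a little, and it expected only a modest steric cost at the fairly open ring. It reasoned that H4 would hydrogen bond to O6 as charge built there, stabilising the saddle point and holding the ion pair together, which made the gas-phase charge separation affordable. It expected the product to pay for lost carbonyl conjugation and for a cationic metal with an open site, eased by the nearby alkoxide and the remaining hydride, and it judged the step mildly uphill. From that climb it reasoned that the saddle point lay somewhat late, with the new bond to H1 far from finished and Ru1-H1 stretched only modestly.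

The calculation then located the saddle point. At the transition state C2-H1 stands at 1.58 Å, and at the saddle point Ru1-H1 is 1.76 Å. The verdicts on these distances follow. For C2-H1 at the saddle point the guess stood at 1.60 Å, 0.02 Å too long, and on Ru1-H1 at the saddle the forecaster named 1.85 Å, which is 0.09 Å too long. O6···H4 is 1.78 Å at the saddle point, and at the transition state N4-H4 is 1.04 Å. O6-C2 measures 1.26 Å at the saddle, and Ru1-N4 is 2.17 Å in the transition structure. Two angles complete the geometry: the angle Ru1-H1-C2 is 146° at the saddle, and the angle N4-H4-O6 measures 154° at the transition state. No bond lengths are given for the start and the end, as too few were checked. OrbMol v2 aims to copy ωB97M-V/def2-TZVPD, and a small network trained at this level on similar steps corrected the electronic energies. Zero-point energy is missing from the electronic energies, while a hydrogen moves in this step. The scale is gas-phase electronic energy, from the starting form. The step takes a climb of 8.2 kcal/mol to the saddle point. Only one starting conformer and arrangement of the partners was followed. On the barrier the forecaster said 10.0 kcal/mol, which is 1.8 kcal/mol too high. The end lies 5.4 kcal/mol above the start, and for end minus start the guess came to 4.0 kcal/mol, 1.4 kcal/mol too low. At the end H4 is still on N4 and holds O6, and the two ions lie together as a pair. At the end H1 still bridges to Ru1, though the drawing shows no bond. One barrier of the step, forward or back, lies near the method's error.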